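`C[CH:3]=O.O=[N:2][O:9]O`

What has to be known before anything can be said about this reaction? To begin with, which atoms take part. The bonds that change lie in a ring of four atoms: C3, H3, N2 and O9. C3 is the carbonyl carbon of `CC=O`, drawn with labels as `C[CH:3]=O`, and H3 is the hydrogen it carries. N2 and O9 are neighbours in `O=NOO`, drawn as `O=[N:2][O:9]O`; N2 also holds a doubly bonded oxygen, and O9 holds a hydroxyl group.

The products are `C[C:3](=O)[O:9]O` and `[NH:2]=O`. Reading the two sides against each other gives the list of changes. C3-H3 breaks. O9-N2 breaks. C3-O9 forms. H3-N2 forms. In effect the two molecules swap partners around the ring: the carbon gives up its hydrogen and takes the oxygen, the nitrogen gives up the oxygen and takes the hydrogen.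

The drawing says nothing further, and several things remain open. How do the four changes share out along the path? Where on that path does the transition state lie? How high is it?

Two conventions have to be fixed before any number means something. On the bonds, by bond order is meant the Wiberg bond order in the IAO basis. On the energies, unless something else is named, an energy here is an electronic energy at B3LYP-D3(BJ)/def2-SVP in the gas phase, and a barrier is counted from the complex of the two partners.

Now the path can be walked from the reactant end. A sceptic wants to stop somewhere in the middle of it and look at all four ring bonds side by side, the two that are to go and the two that are to come. In the calculation, 49% into the stretch of the path in which the bonds change, the electronic energy at B3LYP-D3(BJ)/def2-SVP in the gas phase stands at 24.7 kcal/mol above the complex of the two partners; H3-N2 is 1.73 Å long (bond order 0.14), C3-O9 is 2.00 Å long (0.24), C3-H3 is 1.17 Å long (0.74), O9-N2 is 2.00 Å long (0.46).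

What is the position of the transition state relative to such a point? The computed path answers that the transition state comes at 66% of the stretch of the path in which the bonds change.

The matter of sequence still needs its own statement, and one pair of ring bonds, both ending at O9, is the natural one to ask about. For this pair, along the path O9-N2 changes before C3-O9.

How high is the top? The saddle point stands for a barrier of 28.7 kcal/mol in electronic energy above the complex of the two partners at B3LYP-D3(BJ)/def2-SVP in the gas phase. Does that figure depend on the method used for the energy? On the same geometry, the second method yields a barrier of 39.2 kcal/mol in electronic energy above the complex of the two partners at ωB97M-V/def2-TZVP//B3LYP-D3(BJ)/def2-SVP in the gas phase.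

What remains is to check the product end, where the thing to inspect is whether the ring has been handed over as the drawing of the products demands, with hydrogen on nitrogen and oxygen on carbon. Close to the end, 98% into the stretch of the path in which the bonds change, the electronic energy at B3LYP-D3(BJ)/def2-SVP in the gas phase stands at 4.2 kcal/mol above the complex of the two partners; H3-N2 is 1.08 Å long (bond order 0.85), C3-O9 is 1.43 Å long (0.93), C3-H3 is 2.03 Å long (0.03), O9-N2 is 2.26 Å long (0.06).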